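`c1coc(C[C:2](=[O+:7][O-:1])[CH2:6]c2ccco2)c1`

Which bonds change in this carbonyl oxide, and how high is the barrier of the step? C2, the carbonyl carbon, carries O7 and two methylene groups, and each methylene group bears a furan ring through the ring carbon next to the ring oxygen: `c1coc(C[C:2](=[O+:7][O-:1])[CH2:6]c2ccco2)c1>>c1coc(C/[C:2]([O:7][OH:1])=[CH:6]\c2ccco2)c1`. The step drawn here, read from left to right, is a 1,4-shift of a hydrogen from the syn alkyl group of a carbonyl oxide to its end oxygen. The reacting atoms are C2, C6, O7, O1 and H6. In the reactant, O7 is double-bonded to C2 and carries the formal positive charge, while O1, bound to O7 alone, carries the formal negative charge. C6 is one of the two methylene carbons; it bears H6, a second hydrogen and a furan ring. The four heavy atoms form an open chain, with C2 and O7 standing between C6 and O1. H6 is the atom that moves along this chain: H6-C6 breaks and H6-O1 forms. C6-C2 rises to a double bond, and C2-O7 drops to a single bond. The product `[OH:1][O:7]/[C:2](=[CH:6]/c1ccco1)Cc1ccco1` carries no formal charges: O1 now bears the former H6 as a hydroperoxide group, and C6, now a vinylic carbon, bears one hydrogen and its furan ring. On geometries from B3LYP-D3(BJ)/def2-SVP throughout: electronic energies in the gas phase, with barriers from the reactant at its lowest located minimum. The barrier of this step: 12.2 kcal/mol at B3LYP/def2-SVP; 13.8 kcal/mol at B3LYP-D3(BJ)/def2-SVP; the move, +1.6 kcal/mol. The moves of 63 steps computed alike in its class have the median +0.2 kcal/mol; eight of ten of those steps lie between -0.4 kcal/mol and +1.9 kcal/mol: this step lies inside that span. Little comes from the class's median move, +0.2 kcal/mol, so look to the allowance; take what B3LYP/def2-SVP gives for the barrier of a next step computed alike, add the class's median, and the result estimates the B3LYP-D3(BJ)/def2-SVP barrier within an allowance of 1.7 kcal/mol: eight of ten or more of the steps counted came within the allowance. Left as they are, this step's two barriers are 1.6 kcal/mol apart; the sum comes to 12.4 kcal/mol with the median, 1.4 kcal/mol away: within the allowance. This step is one of the 63 steps counted.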